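Picture what the forecaster had in front of it: the drawn reactant, the drawn product, the list of bonds that change, and the method to be used. What did it lack? Every number that comes from the calculation.

Here is the reactant, `C[C:8](=O)[CH2:2][C@:4]1(O)N[O:9]1`, and here is the product, `C[C:8](=O)[O:9]N[C:4](O)=[CH2:2]`. Read them side by side. In the reactant, C4 sits in a three-membered ring with a nitrogen and O9, and it also carries a hydroxyl group and the methylene carbon C2. C2 is bonded to the acetyl carbon C8. In the product the small ring is gone. C8-O9 forms, C2-C8 breaks, C4-O9 breaks, and C4-C2 rises to a double bond. Count the reacting atoms and you find four of them, which form a ring of four atoms at the transition state.

How did the forecaster reason from there? The forecaster pictured the step as an acetyl group shifting from carbon to oxygen while the small ring opens. It reasoned that a shift through four centres should be awkward and costly. The forecaster argued that several things would ease the cost. Opening the small ring should give energy back as the ring bond stretches. The hydroxyl group and the nitrogen on C4 were thought to steady the positive character expected at that carbon. The forecaster thought the acetyl carbon would act as an electrophilic centre attacked by the oxygen. It expected the carbon-carbon bond to be the most reluctant, since the forecaster reasoned that C2 would take on carbanion character only partly relieved by the new double bond. Weighing these, the forecaster concluded that the barrier would be high but reachable. For the geometry, it expected the ring bond to be clearly stretched but not gone, and it expected the new bond to oxygen to be still forming. The forecaster judged that making and breaking would be about equally advanced, so it expected a central transition state.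

Now to the calculation, geometry first. The saddle point shows 1.87 Å for C8-O9 and 1.86 Å for C2-C8 and 2.01 Å for C4-O9 at the transition state. How far has each bond come? You need to know what is being counted: the charges are IAO charges and the bond orders are of Wiberg's kind, in the IAO basis, at B3LYP-D3(BJ)/def2-SVP on the data set's geometries. On the ring bond: C4-O9 has made 81% of its change in bond order at the transition state. On the two bonds at the acetyl carbon: C8-O9 has made 41% of its change in bond order, and C2-C8 has made 43% of its change in bond order. Over all three: on average the three forming and breaking bonds stand at 55% of their change in bond order. The forecaster expected making and breaking to be about equally advanced, but the ring bond puts breaking ahead.

And how high is the saddle point? A convention comes before any energy: energies are given in electronic energy at B3LYP-D3/TZVP in the gas phase, unless something else is named, and a barrier is counted from the reactant as the data set optimised it on its own. The RGD1 data set gives the energies, at B3LYP-D3/TZVP; ours, on the set's geometries, are the bond orders and charges, at B3LYP-D3(BJ)/def2-SVP; the set assigned the saddle point to this reaction with a trained classifier, and it reports no path followed from it at a DFT level. For the forward step the calculation gives a barrier in electronic energy at B3LYP-D3/TZVP in the gas phase (above the reactant as the data set optimised it on its own) that comes to 41.1 kcal/mol. Between the two sides it gives a reaction energy of -10.6 kcal/mol in electronic energy at B3LYP-D3/TZVP in the gas phase (between the molecules of the two sides, each as the data set optimised it on its own). For the way back it gives a 51.7 kcal/mol reverse barrier in electronic energy at B3LYP-D3/TZVP in the gas phase (above the product as the data set optimised it on its own).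

Now go through the items one by one. On the new bond to oxygen: the blind forecast of 2.00 Å for C8-O9 at the transition state was 0.13 Å too long, which counts as a hit. On the ring bond: the forecast of 1.90 Å for C4-O9 was 0.11 Å too short, which counts as a hit. On the position of the saddle point: the blind forecast that the transition state would be central holds: the saddle point is central. On the barrier: the blind forecast of 38.0 kcal/mol for the barrier in electronic energy at B3LYP-D3/TZVP in the gas phase (above the reactant as the data set optimised it on its own) was 3.1 kcal/mol too low.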